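Read this step from the groups on its reacting atoms: `C/[N:8]=[C:6](\C)[C:7](O)=[CH2:4]>>C[N:8]1[CH2:4][C:7](O)=[C:6]1C`. What is called its class here: steps of two public data sets, computed anew, whose bonds form, break and change in order between the same elements and in the same pattern as this one's.

What do you see on the left? You see an open chain of four reacting atoms, N8, C6, C7 and C4, with a double bond at each end and a single bond, C7-C6, in the middle. What sits on N8? A methyl group, and its double bond runs to C6, so this end of the chain is an imine. C6 carries a second methyl group. And the other end? C7 carries a hydroxyl group and a double bond to C4, so that end is an enol. C4 is a bare methylene end with two hydrogens and no other group.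

Which bonds change? There are four of them, and you can name each one from the drawing. C4-N8 forms, joining the two ends of the chain. C7-C4 drops to a single bond. C7-C6 rises to a double bond. C6-N8 drops to a single bond. Does anything break outright? No bond does, and no hydrogen moves: the hydroxyl group stays on C7, and each methyl group stays on its own atom.

What shape do the reacting atoms take at the saddle point? They form a ring of four atoms.

What is new in the product? It holds a four-membered ring, closed by C4-N8. N8 now bears three single bonds, and the one double bond of the ring lies between C6, with its methyl group, and C7, with its hydroxyl group.

Electronic energies in the gas phase, barriers from the minimum at the reactant end of the path; both levels on geometries from B3LYP-D3(BJ)/def2-SVP. 50.3 kcal/mol at B3LYP/def2-SVP, 50.3 kcal/mol at B3LYP-D3(BJ)/def2-SVP: this step's barrier moves by 0.0 kcal/mol between the two. Over 261 steps of the class, computed alike, that change has a median of -0.1 kcal/mol; its middle eight tenths run from -0.7 kcal/mol to +0.4 kcal/mol: this step lies inside that span. Between B3LYP/def2-SVP and B3LYP-D3(BJ)/def2-SVP the class's median move is small, -0.1 kcal/mol: on a next step of this class computed alike it is the allowance that counts: 0.6 kcal/mol around the barrier at B3LYP/def2-SVP with the median added, as in eight of ten or more of these steps. For this step too the sum came within the allowance: 50.2 kcal/mol, 0.1 kcal/mol from its barrier at B3LYP-D3(BJ)/def2-SVP; with nothing added the two barriers lie 0.0 kcal/mol apart; this step is itself among the 261 steps counted.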